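Look at the groups on the reacting atoms in `N#C[C:3]#[N+:5][O-:4].COC(=O)[C:2](Br)=[CH2:9]>>COC(=O)[C@@:2]1(Br)[O:4][N:5]=[C:3](C#N)[CH2:9]1`. One partner, `N#C[C:3]#[N+:5][O-:4]`, is a short chain: C3 carries a cyano group and a triple bond to N5, and N5 carries O4. N5 bears a formal plus charge and O4 a formal minus charge. The other partner, `[CH2:9]=[C:2](Br)C(=O)OC`, has the carbon-carbon double bond C9-C2. C9 is a methylene end with two hydrogens, and C2 carries a bromine atom and the ester group. So one alkene carbon bears two substituents and the other bears none.

Which atoms meet? Read the product, `COC(=O)[C@:2]1(Br)[CH2:9][C:3](C#N)=[N:5][O:4]1`. Walk round its ring from C2: O4, N5, C3, C9 and back to C2, five ring atoms in all. So O4, the oxygen end of the chain, is bonded to C2, the carbon with the bromine and the ester group. C3, the carbon end, is bonded to the methylene carbon C9.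

What has to change, then? Two bonds form in the same step, C3-C9 and O4-C2. C3-N5 drops to a double bond, and C9-C2 drops to a single bond. The formal charges on N5 and O4 are gone in the product as drawn. Nothing changes in the ester group, in the cyano group or at the carbon-bromine bond as drawn. And C2? It now holds four different groups: bromine, the ester group, O4 and C9.

What does the saddle point look like? The reacting atoms form a ring of five atoms there, and the ester's carbonyl group is s-cis to the reacting C9-C2 double bond. How high is this step, then?

No structure was relaxed in a solvent: each number there rests on single points at the gas-phase geometries and is set against the gas phase; energies are electronic, at B3LYP-D3(BJ)/def2-SVP, the barrier counted from the complex of the two partners; 0.5 kcal/mol or less counts as about the same. The calculation gives this step a barrier of 14.7 kcal/mol in the gas phase. The conductor-like model lowers the barrier by 1.4 kcal/mol in acetonitrile and lowers it by 0.7 kcal/mol in toluene. SMD lowers the barrier by 1.9 kcal/mol in acetonitrile and lowers it by 0.8 kcal/mol in toluene. For each solvent the two continuum models, the conductor-like one and SMD, give barriers within 0.5 kcal/mol of each other. Charges are IAO charges. The labelled atoms are C3, N5 and O4 of the chain and C2 and C9 of the carbon-carbon double bond; at them C3-C9 and O4-C2 form, C3-N5 drops to a double bond and C9-C2 drops to a single bond. The labelled atoms bear 0.12 e less charge, whatever its sign, at the transition state than at the reactant end of the path. Of every 100 steps computed alike whose labelled atoms bear over 0.10 e less charge, signs aside, at the transition state, acetonitrile in the conductor-like model lowers the barrier in 31, leaves it about the same in 36 and raises it in 33: this step is one of the 31 with the lower barrier; in SMD acetonitrile lowers this step's barrier.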